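`C[C:6]([O:7][C@H:2](C1CCC1)[CH:1]=[CH2:4])=[NH:5]`

Notes to self on this imidate step. C2 carries the cyclobutyl ring, one hydrogen and O7, and it is bonded to C1 of the vinyl group, which ends at C4. O7 leads on to C6, which bears a methyl group and is double-bonded to N5, and N5 carries one hydrogen.

The step as drawn: `C[C:6]([O:7][C@H:2](C1CCC1)[CH:1]=[CH2:4])=[NH:5]>>C[C:6](=[O:7])[NH:5][CH2:4]/[CH:1]=[CH:2]/C1CCC1`

The step drawn here, read from left to right, is a [3,3]-sigmatropic rearrangement of an allylic imidate to an amide (the Overman type).

N5-C4 forms and O7-C2 breaks. C6-O7 rises to a double bond, as does C2-C1, while N5-C6 and C1-C4 each drop to a single bond. The six reacting atoms form a ring with a chair shape at the transition state.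

How high should this be? The forecaster reasoned that O7-C2 would be the weakest bond in the system. It reasoned that partial loss of that bond and partial making of N5-C4 would govern the barrier. The forecaster thought the imidate nitrogen would be a good nucleophilic end. The secondary allylic C2 should readily loosen its bond to oxygen. The cyclobutyl group should help the ionic character at C2. For the overall energy, the forecaster expected an amide carbonyl to release energy in replacing the imidate carbon-nitrogen double bond and an oxygen-carbon single bond. An internal disubstituted alkene should release energy as well in replacing a terminal one.

For the energies, here the level is ωB97M-V/def2-TZVP//B3LYP-D3(BJ)/def2-SVP in the gas phase, energies are told in electronic energy and a barrier is measured from the reactant at its lowest located minimum, save where something else is named.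

Start with the bare electronic climb, which comes to a barrier of 39.4 kcal/mol at ωB97M-V/def2-TZVP//B3LYP-D3(BJ)/def2-SVP in the gas phase, in electronic energy, above the reactant at its lowest located minimum.

The blind forecast of 27.0 kcal/mol for the barrier in electronic energy above the reactant at its lowest located minimum at ωB97M-V/def2-TZVP//B3LYP-D3(BJ)/def2-SVP in the gas phase turned out 12.4 kcal/mol too low.

Zero-point energy is the vibrational energy a molecule keeps even in its lowest vibrational state. Including it leaves a barrier of 37.9 kcal/mol at ωB97M-V/def2-TZVP//B3LYP-D3(BJ)/def2-SVP in the gas phase, in electronic energy with zero-point energy, above the reactant at its lowest located minimum. Next comes a barrier of 37.6 kcal/mol at ωB97M-V/def2-TZVP//B3LYP-D3(BJ)/def2-SVP in the gas phase, in enthalpy, above the reactant at its lowest located minimum. The free energy step brings a barrier of 38.5 kcal/mol at ωB97M-V/def2-TZVP//B3LYP-D3(BJ)/def2-SVP in the gas phase, in free energy (harmonic, 1 atm), above the reactant at its lowest located minimum. On the cheaper level, at B3LYP-D3(BJ)/def2-SVP in the gas phase, free energy (harmonic, 1 atm) in place of electronic energy moves the barrier, counted from the reactant at its lowest located minimum, by 0.9 kcal/mol: the two values count as about the same. The other standard state gives a barrier of 38.5 kcal/mol at ωB97M-V/def2-TZVP//B3LYP-D3(BJ)/def2-SVP in the gas phase, in free energy (harmonic, 1 M), above the reactant at its lowest located minimum. Treating the low modes separately gives a barrier of 38.3 kcal/mol at ωB97M-V/def2-TZVP//B3LYP-D3(BJ)/def2-SVP in the gas phase, in free energy (low modes after Grimme, 1 atm), above the reactant at its lowest located minimum, and with the other standard state there is a barrier of 38.3 kcal/mol at ωB97M-V/def2-TZVP//B3LYP-D3(BJ)/def2-SVP in the gas phase, in free energy (low modes after Grimme, 1 M), above the reactant at its lowest located minimum.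

Where does the count start? Everything so far runs from the reactant at its lowest located minimum. The minimum at the reactant end of the path is a starting point of its own, and from it the calculation has a barrier of 32.9 kcal/mol at ωB97M-V/def2-TZVP//B3LYP-D3(BJ)/def2-SVP in the gas phase, in electronic energy, above the minimum at the reactant end of the path.

Now where the step leads. The step has a reaction energy of -15.9 kcal/mol at ωB97M-V/def2-TZVP//B3LYP-D3(BJ)/def2-SVP in the gas phase, in electronic energy, between the reactant and the product, each at its lowest located minimum.

The blind forecast of -18.0 kcal/mol for the reaction energy in electronic energy between the reactant and the product, each at its lowest located minimum at ωB97M-V/def2-TZVP//B3LYP-D3(BJ)/def2-SVP in the gas phase turned out 2.1 kcal/mol too low.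

The path has a reaction energy of -22.4 kcal/mol at ωB97M-V/def2-TZVP//B3LYP-D3(BJ)/def2-SVP in the gas phase, in electronic energy, between the minima at the two ends of the path. The same path has a reaction energy of -25.9 kcal/mol at B3LYP-D3(BJ)/def2-SVP in the gas phase, in electronic energy, between the minima at the two ends of the path.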